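What happens to the bonds when this tetrazole gives off dinitrogen, and how much does the barrier of the step depend on the way it is calculated?

Let us start with the groups on the reacting atoms, as drawn in `COC(=O)Oc1ccc(-[n:2]2[n:9][n:8][c:7](C)[n:4]2)cc1>>COC(=O)Oc1ccc([N-:2][N+:4]#[C:7]C)cc1.[N:9]#[N:8]`: an aryl group sits on N2, a methyl group sits on C7, and N4, N8 and N9 carry no substituent. The step drawn here, read from left to right, is a loss of dinitrogen from a 2,5-disubstituted tetrazole to a nitrile imine.

The reactant has a five-membered ring of four nitrogens and one carbon. Going round it from the nitrogen that bears the aryl group, the ring runs N2, N9, N8, C7, N4 and closes back on N2. N2 is thus flanked by N9 and N4, and C7 by N8 and N4. The aryl group is a benzene ring with two substituents para to each other: N2 on one carbon and, on the opposite carbon, the oxygen of a methyl carbonate group. The carbonate group and the methyl group on C7 stand unchanged on both sides of the arrow.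

Now to the changes. Two ring bonds break: C7-N8 and N2-N9. N8 and N9 stay joined to each other and leave as dinitrogen, with a triple bond between them. In the organic product the five-membered ring is gone: C7 and N4 share a triple bond, N4 bears a formal positive charge, and N2, still carrying the aryl group, bears a formal negative charge.

Geometries from B3LYP-D3(BJ)/def2-SVP; on them electronic energies in the gas phase, barriers from the reactant at its lowest located minimum. Between B3LYP/def2-SVP and B3LYP-D3(BJ)/def2-SVP this step's barrier moves by +0.1 kcal/mol: from 39.0 kcal/mol to 39.1 kcal/mol. Its class, 171 steps computed alike, has a median of -0.1 kcal/mol for that change, with eight of ten from -0.6 kcal/mol to +0.2 kcal/mol: this step lies inside that span. The class's median move, -0.1 kcal/mol, is small: what counts on a next step of this class computed alike is the allowance: the barrier at B3LYP/def2-SVP with the median added came within 0.5 kcal/mol of the barrier at B3LYP-D3(BJ)/def2-SVP in eight of ten or more of these steps. On this step itself 39.0 kcal/mol with the median added gives 38.9 kcal/mol, 0.2 kcal/mol from the 39.1 kcal/mol at B3LYP-D3(BJ)/def2-SVP: within that allowance; with nothing added the two barriers lie 0.1 kcal/mol apart; this step is itself among the 171 steps counted.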